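Student: What happens to the atoms of this chain as it closes a ring?

Tutor: Let us take it slowly and start at the reactant end of the path, with `C1COC([C:3]#[N+:9][N-:6][CH:1]=[CH2:7])O1`. Read the chain atom by atom. C3 carries a ring of carbon and oxygen atoms, and that substituent stays as it is on both sides of the drawing. C3 is triply bonded to N9, which has the positive formal charge. N9 is joined to N6, which has the negative formal charge. N6 is joined to C1, and C1 is double-bonded to C7, the methylene end. C3 and C7 are the two ends of the chain, and they are unbonded here.

Now put the other side next to it: the drawing ends at `C1COC([C:3]2=[N:9][N:6]=[CH:1][CH2:7]2)O1`. The chain has become a ring, and the formal charges are gone. The new ring has five members. The step drawn here, read from left to right, is a 1,5-electrocyclisation of an N-vinyl nitrile imine.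

Compare the two drawings bond by bond. C3-C7 forms, and it is the one new bond. C3-N9 is drawn triple on the reactant side and double on the product side. C1-C7 drops to a single bond. N6-C1 rises to a double bond. C7 keeps its two hydrogens and C1 its one, so no hydrogen moves.

That much the drawings tell us, and for the path we turn to the calculation. The level is B3LYP-D3(BJ)/def2-SVP in the gas phase and the energies are given in electronic energy, unless something else is named; a barrier is counted from the minimum at the reactant end of the path. For the bonds, by bond order is meant the Wiberg bond order in the IAO basis.

The bond to keep an eye on is C3-C7. 2% into the stretch of the path in which the bonds change, the electronic energy at B3LYP-D3(BJ)/def2-SVP in the gas phase stands at 13.1 kcal/mol above the minimum at the reactant end of the path; C3-C7 is 2.68 Å long (bond order 0.14).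

Where does the transition state lie? The transition state lies at 30% of the stretch of the path in which the bonds change.

And how high does it stand? The calculation finds a barrier in electronic energy above the minimum at the reactant end of the path at B3LYP-D3(BJ)/def2-SVP in the gas phase that comes to 17.0 kcal/mol. Beside it stands a barrier in electronic energy above the minimum at the reactant end of the path at ωB97M-V/def2-TZVP//B3LYP-D3(BJ)/def2-SVP in the gas phase that comes to 13.8 kcal/mol.

How far has the bond change come at that saddle point? Judged by how far the bond change has come at the transition state, 26% (under 40% early, over 60% late), the transition state is early; the per cent of the stretch says where it lies on the way, which is another measure. Along the path the bonds change in one stage.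

And where on the way does C3-C7 stand at the middle of its own change? C3-C7 reaches half of its change at 48% of the stretch of the path in which the bonds change.

Go on with the same bond, C3-C7. 98% into the stretch of the path in which the bonds change, the electronic energy at B3LYP-D3(BJ)/def2-SVP in the gas phase stands at 24.7 kcal/mol below the minimum at the reactant end of the path; C3-C7 is 1.65 Å long (bond order 0.96). At 98% of that stretch the path is not yet at its end: the energy there lies 13.4 kcal/mol above the minimum at the product end of the path. The step as drawn comes with a reaction energy of -38.1 kcal/mol in electronic energy between the minima at the two ends of the path at B3LYP-D3(BJ)/def2-SVP in the gas phase. With the geometries unchanged, a better level, ωB97M-V/def2-TZVP, gives this step a reaction energy of -49.6 kcal/mol.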